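Let us put the molecule on the board and read it as drawn: `C[C@@H:1]([OH:5])[CH2:4][CH:3]=[O:7]`. C1 carries a methyl group, a hydrogen and the hydroxyl oxygen O5, and O5 holds H5. Next to C1 sits the methylene carbon C4, and C4 is joined to the aldehyde carbon C3, which is doubly bonded to O7. The products are `C[CH:1]=[O:5]` and `[CH2:4]=[CH:3][OH:7]`. So we know what has to happen. O5-H5 breaks. O7-H5 forms. C1-C4 breaks. C1-O5 rises to a double bond, C4-C3 rises to a double bond, and C3-O7 drops to a single bond. If we count round, C1, O5, H5, O7, C3 and C4 make a ring of six atoms at the transition state.

What would one expect with nothing but these structures in hand? The forecaster reasoned that the hydrogen passes from one oxygen to the other while the carbon skeleton parts, so that the whole path should run in a single stage. The forecaster thought that the six atoms could find their ring arrangement cheaply, and it reasoned that this should take something off the barrier it would otherwise assign to a fragmentation of this type. The forecaster argued that hydrogen should move more readily than carbon. It expected the new bond from O7 to the hydrogen to change ahead of the old one from O5. The forecaster judged that the transition state would be central.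

Now we walk along the path. Two conventions come before any number: unless something else is named, an energy here is an electronic energy at B3LYP-D3(BJ)/def2-SVP in the gas phase, and a barrier is counted from the minimum at the reactant end of the path, and bond orders are Wiberg bond orders in the IAO basis and charges are IAO charges.

Our opening stop lies in the opening part of the stretch, and there we look at three things: how close H5 stands to O7, whether O5 still holds it, and how long the carbon link has become. The calculation gives that at 25% of the stretch of the path in which the bonds change the electronic energy at B3LYP-D3(BJ)/def2-SVP in the gas phase is 13.5 kcal/mol above the minimum at the reactant end of the path, with O7-H5 at 1.59 Å (bond order 0.13), O5-H5 at 0.98 Å (0.74), C1-C4 at 1.77 Å (0.84).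

What should we watch from here on? The hydrogen between its two oxygens, and the gap between C1 and C4. We go straight to the top of the profile, where the calculation gives that at 60% of that stretch the energy is 32.6 kcal/mol, with O7-H5 at 1.16 Å (bond order 0.48), O5-H5 at 1.26 Å (0.38), C1-C4 at 2.10 Å (0.42).

That stop is the saddle point itself, and the climb comes out in the calculation as a 32.6 kcal/mol barrier in electronic energy above the minimum at the reactant end of the path at B3LYP-D3(BJ)/def2-SVP in the gas phase. On the same geometries, the second method gives a 37.6 kcal/mol barrier in electronic energy above the minimum at the reactant end of the path at ωB97M-V/def2-TZVP//B3LYP-D3(BJ)/def2-SVP in the gas phase. On the height of the climb, the blind forecast of 38.0 kcal/mol for the barrier in electronic energy above the minimum at the reactant end of the path at B3LYP-D3(BJ)/def2-SVP in the gas phase came out 5.4 kcal/mol too high.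

Where on the path does the saddle point sit? On that question, the blind forecast that the transition state would be central holds: judged by how far the bond changes have come, the transition state is central.

How is the hydrogen shared there? The calculation finds that O5-H5 and O7-H5 are about equally far along at the transition state.

Do the bond changes come as one event? On the form of the path, the blind forecast that the path would run in one stage holds: along the path the bonds change in one stage.

That leaves the sequence of the two bonds to hydrogen. Here O7-H5 reaches half of its change at 57% of the stretch of the path in which the bonds change, and O5-H5 reaches half of its change at 57% of that stretch. On the sequence, the blind forecast that O7-H5 would change before O5-H5 along the path stays open: the calculation does not settle it.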